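At what point of its path does the saddle point of the step `CCOC(=O)[C:1]1=[CH:7][C@@H:10]2[C:3](C(F)(F)F)=[CH:11][C@H:5]1[C:8](=O)[O:9]2>>O=[C:8]=[O:9].CCOC(=O)[c:1]1[cH:5][cH:11][c:3](C(F)(F)F)[cH:10][cH:7]1` lie, and where does that place the step among the steps of its class?

C5-C8 and C10-O9 have to break, and the step has no bond to make between atoms that were apart: every bond left standing joins atoms that are already joined in the reactant. The reactant, `CCOC(=O)C1=C[C@H]2OC(=O)[C@@H]1C=C2C(F)(F)F`, is one molecule, and it gives two: carbon dioxide, `O=C=O`, and an ethyl benzoate with a trifluoromethyl group para to the ester group, `CCOC(=O)c1ccc(C(F)(F)F)cc1`. The step drawn here, read from left to right, is a retro-Diels-Alder loss of carbon dioxide from the bicyclic adduct of a 2-pyrone and an alkyne.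

The reactant holds a six-membered carbon ring, with C1, C7, C10, C3, C11 and C5 in that order around it. C5 and C10 are opposite atoms of this ring, and a two-atom bridge joins them: C8 is bound to C5, O9 is bound to C10, and C8 and O9 are bound to each other. C8 also carries a carbonyl oxygen. These three atoms are the ones that leave as carbon dioxide. C5 and C10 are the bridgeheads, and each carries one hydrogen.

The six-membered ring has two drawn double bonds, C1-C7 and C11-C3. C1 carries the ethyl ester group and is bonded to C5. C3 carries the trifluoromethyl group and is bonded to C10. C7 and C11 each carry one hydrogen, with C7 bound to C10 and C11 bound to C5. C5, the carbon of the breaking carbon-carbon bond, thus has the ester-bearing C1 beside it. C10, the carbon of the breaking carbon-oxygen bond, has the trifluoromethyl-bearing C3 beside it.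

In the product the six ring carbons make up a benzene ring, with the ester group on C1 and the trifluoromethyl group on C3. C5-C11, C5-C1, C3-C10 and C10-C7 gain double-bond character. C1-C7 and C11-C3 end as bonds of that benzene ring, and O9-C8 rises to a double bond in carbon dioxide. C5 and C10 each keep their hydrogen. The carbonyl carbon of the ester group stays on C1, and the carbon of the trifluoromethyl group stays on C3.

Energies are electronic, at B3LYP-D3(BJ)/def2-SVP in the gas phase, counted from the minimum at the reactant end of the path; how far a bond has come means the share made of its change in Wiberg bond order between the path's two ends. 15.5 kcal/mol up to the saddle point, -53.7 kcal/mol from end to end of the path. The saddle point has C5-C8 at 1.77 Å (bond order 0.62) and C10-O9 at 1.91 Å (bond order 0.46). The 372 steps of its class, computed alike, have a median of 39% for how far the two breaking bonds have come at the saddle point, and eight of ten lie between 36% and 41%; here it is 40% on the mean: this step lies at the upper edge of that span, within a point of its end. Cut in two at their median reaction energy, -53.4 kcal/mol, these steps stand so: the more downhill half has its saddle points at a median of 39%, the other half at 39%: within a point of each other: in this class the two halves do not part; this step is of the more downhill half. From class to class: of the 167 classes computed alike, the third whose median reaction energies are the most downhill (-107.9 kcal/mol to -35.0 kcal/mol) has its classes' saddle points at a median of 26%, the middle third 39%, the third at the uphill end (-7.8 kcal/mol to +38.4 kcal/mol) 51%; this step's class, at -53.4 kcal/mol, is of the first third; for related steps textbooks know this direction, the more downhill the earlier the saddle point, as the Hammond postulate. In 0 of every 100 steps of this step's class the bond that stands in C5-C8's place is further along at the saddle point than the one in C10-O9's, in 83 the other way round; in 17 the two are level or no call can be made; in this step C10-O9 is the further along. A next step of this step's class has 3 points to allow for around the class's median: eight of ten or more of its steps keep within that.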